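Begin at the reactant end of the path, where every bond still stands as drawn. Take the reaction from left to right: `C1CC1/[C:7](=[CH:6]/[CH:4]=[CH2:1])[CH:9]=[CH2:8]>>C1CC1[C:7]1=[CH:9][CH2:8][CH2:1][CH:4]=[CH:6]1`. As drawn, from left to right, this step is a 6 pi electrocyclic ring closure.

What do you have on the left? An open chain of six carbons. Walk along it and you meet C1, C4, C6, C7, C9 and C8, with double bonds at C1-C4, C6-C7 and C9-C8. C1 and C8 are the two chain ends, and each is a methylene end. C4, C6 and C9 each carry one hydrogen. C7 carries no hydrogen; it bears a cyclopropyl group. Now look at the middle double bond, C6-C7. As drawn, C4 and C9 stand on the same side of it, and the cyclopropyl group stands across from C4.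

And on the right? A six-membered ring built from those same six carbons, with double bonds at C4-C6 and C7-C9. C1 and C8 are now neighbours in the ring, and the cyclopropyl group is still on C7.

Which bonds change, then? One bond forms: C1-C8 closes the ring and joins the two chain ends. Does any bond break? None does. Every atom keeps the neighbours it had, and the remaining changes are a shift of the double bonds around the chain. C1-C4 drops to a single bond. C9-C8 drops to a single bond. C6-C7 drops to a single bond. C4-C6 rises to a double bond, and C7-C9 rises to a double bond. Count them up: three double bonds on the left; two double bonds and one new single bond on the right.

What do the reacting atoms bear? C1 and C8, the two ends of the new bond, carry hydrogens alone. The one substituent stands on C7, an inner atom of the chain, two bonds from C8 and three bonds from C1. Its flanking atoms, C6 and C9, each carry a hydrogen. The cyclopropyl group keeps its three-membered ring from left to right.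

At B3LYP-D3(BJ)/def2-SVP in the gas phase: electronic energies, counted from the minimum at the reactant end of the path; a bond's progress is the share made of its change in Wiberg bond order between the path's two ends. 21.2 kcal/mol is the barrier, -24.0 kcal/mol the reaction energy. The saddle point in numbers: C1-C8 2.26 Å (bond order 0.42). The forming bond has come 40% of its way at the saddle point; the 174 steps of its class computed alike show a median of 40%, eight of ten between 37% and 41%: this step lies at that median. Up to a reaction energy of -22.7 kcal/mol, their median, these steps make up the more downhill half, with saddle points at a median of 41%; the other half at 39%: in this class the two halves do not part clearly; this step is of the more downhill half. Its class beside two others computed alike, in the order of their median reaction energies; each gives that median and the median of how far the bonds have come at the saddle points: a retro-Diels-Alder loss of dinitrogen from a 3,6-dihydropyridazine to a diene, 274 steps: -31.5 kcal/mol, 38%; this step's class, 174 steps: -22.7 kcal/mol, 40%; a loss of carbon monoxide from a pyrrole-2,3-dione to an imidoylketene, 49 steps: +39.7 kcal/mol, 75%. At the more reliable ωB97M-V/def2-TZVP the median reaction energy for the loss of carbon monoxide from a pyrrole-2,3-dione to an imidoylketene would be about +31 kcal/mol in place of +39.7 kcal/mol.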